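Isopropyl member: `CC(C)[C:3]([CH:2]=[CH2:8])=[O:7].C1[CH:6]=[CH:5]1>>CC(C)[C:3]1=[CH:2][CH2:8][C@H:6]2C[C@H:5]2[O:7]1`. Cyclopropyl member: `C1CC1[C:3]([CH:2]=[CH2:8])=[O:7].C1[CH:6]=[CH:5]1>>C1CC1[C:3]1=[CH:2][CH2:8][C@@H:6]2C[C@@H:5]2[O:7]1`.

One class holds both reactions shown: taken from left to right as drawn, either one is a hetero-Diels-Alder reaction of a heterodiene with an alkene.

Apart from the hand of the product, one thing differs between the two drawings: the group on C3, an isopropyl group in the isopropyl member and a cyclopropyl group in the cyclopropyl member. The products are drawn with mirror-image configurations at C5 and C6, but the hand is arbitrary: each reaction gives both enantiomers. Left-hand side of each: two molecules. One is a ketone with C3 as carbonyl carbon and O7 as carbonyl oxygen; C3 also carries a vinyl group, C2 being the carbon next to C3 and C8 the terminal methylene carbon. The other is cyclopropene, its ring double bond joining C6 and C5. Right-hand side of each: one molecule, a six-membered ring of O7, C3, C2, C8, C6 and C5, fused at C6-C5 to a three-membered ring. Two new bonds appear: C8-C6 forms and O7-C5 forms. C2-C3 rises to a double bond. Three double bonds are gone: C8-C2, C3-O7 and C6-C5 each drops to a single bond. The changed group sits directly on C3, an atom whose bonds change, on both sides: on the left on the carbonyl carbon, on the right on the ring carbon double-bonded to C2 and single-bonded to O7.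

The four reaction energies are electronic energies, computed for the gas phase; the four numbers rest on the structures optimised at B3LYP-D3(BJ)/def2-SVP; both reaction energies are defined alike: the difference between the separate, relaxed molecules of the two sides, with the left-hand side subtracted; lower means more negative or less positive, and a lower member is named only where the two differ by more than 1.0 kcal/mol.

The isopropyl member has a reaction energy of -54.7 kcal/mol at M06-2X/def2-TZVP, the cyclopropyl member one of -52.7 kcal/mol: the isopropyl member is lower in reaction energy by 2.0 kcal/mol.

At ωB97M-V/def2-TZVP, -54.8 kcal/mol is computed as the reaction energy of the isopropyl member, -52.6 kcal/mol as that of the cyclopropyl member: the isopropyl member is lower in reaction energy by 2.2 kcal/mol.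

The cyclopropyl member's reaction energy less the isopropyl member's equals the energy of an exchange on paper, in which the cyclopropyl member's reaction runs forwards and the isopropyl member's backwards.

As the level changes, the isopropyl member's reaction energy shifts by -0.1 kcal/mol, the cyclopropyl member's by +0.1 kcal/mol; the difference between the two changes by 0.2 kcal/mol, from +2.0 kcal/mol to +2.2 kcal/mol.

Within the class (112 counted pairs from 141 reactions), the median sizes are 0.5 kcal/mol for the shift of a reaction energy and 0.3 kcal/mol for the change of a difference; in eight pairs out of ten the change stays at 0.5 kcal/mol or less; for the 85 pairs that can be ranked at M06-2X/def2-TZVP, the ranking at ωB97M-V/def2-TZVP is the same in 80, reversed in none and too close to call in 5; that count includes this pair.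

Given a further pair from this class, the difference at M06-2X/def2-TZVP serves as the estimate at ωB97M-V/def2-TZVP, to within 0.5 kcal/mol eight times out of ten; in 80 of the 85 ranked pairs the lower member stays the same; for a single reaction energy the median shift is 0.5 kcal/mol, above the difference's 0.3 kcal/mol yet under two times that; the accuracy of either level is not what these counts test.

This pair: a change of 0.2 kcal/mol in the difference, within the 0.5 kcal/mol that covers eight pairs in ten; and the isopropyl member keeps the lower reaction energy from M06-2X/def2-TZVP to ωB97M-V/def2-TZVP.

How often such an estimate holds was counted on some computed cases of the class; for further cases it may hold less often.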